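`COC(OC)[CH2:6][OH:1].C1CC1[CH:9]=[O:2]`

Note to self on this step: read the structures before touching any energy. C6 is a methylene carbon that bears O1 with its hydrogen H1, and it also bears H6. The carbon next to C6 carries two methoxy groups. C9 is the aldehyde carbon, double-bonded to O2 and joined to a cyclopropyl group.

As drawn: `COC(OC)[CH2:6][OH:1].C1CC1[CH:9]=[O:2]>>COC(OC)[CH:6]=[O:1].C1CC1[CH2:9][OH:2]`.

As drawn, from left to right, this step is an uncatalysed transfer of two hydrogens from an alcohol to a carbonyl group.

Reading the two sides against each other: H6-C6 breaks and H6-C9 forms, while O1-H1 breaks and H1-O2 forms. C6-O1 rises to a double bond, and C9-O2 drops to a single bond. So the alcohol partner ends as an aldehyde, and the aldehyde partner ends as an alcohol.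

Now what one could say from the drawing alone. The forecaster reasoned that a transfer with no metal or acid to polarize the carbonyl would be costly. The forecaster thought that the dimethoxy acetal group next to C6 would be mildly electron-withdrawing and would not help the departing hydride. The forecaster argued that the cyclopropyl group on C9 would make that carbon less electrophilic. Both effects would work against the hydride motion. The forecaster reasoned that oxygen-to-oxygen proton motion would be soft and low in cost. The carbon-to-carbon hydride motion should be the heavy component, and the forecaster concluded that O1-H1 would change before H6-C6. The forecaster expected a step close to thermoneutral, so the transition state should be central. The forecaster pictured one passage with no distinct intermediate plateau, so one stage would be expected.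

Now the calculation. Energies are given in electronic energy at B3LYP-D3(BJ)/def2-SVP in the gas phase and a barrier is counted from the complex of the two partners, unless something else is named. The bond orders are of Wiberg's kind, in the IAO basis.

The atoms to watch are H1 and H6: 51% of the way along the stretch of the path in which the bonds change, the electronic energy at B3LYP-D3(BJ)/def2-SVP in the gas phase lies 31.2 kcal/mol above the complex of the two partners; H6-C9 measures 1.37 Å (bond order 0.40), H1-O2 measures 1.17 Å (0.46), H6-C6 measures 1.29 Å (0.52), O1-H1 measures 1.22 Å (0.42).

Where does the transition state lie? The transition state comes at 53% of the stretch of the path in which the bonds change.

How far the bonds have moved there: the blind forecast that the transition state would be central holds: at the transition state the four forming and breaking bonds stand, on average, at 54% of their change in bond order; under 40% counts as early and over 60% as late, so it is central; the per cent of the stretch measures something else, the place on the way.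

Do H1-O2 and H6-C9 change together or one after the other? Along the path H1-O2 and H6-C9 change together.

On the sequence of the two breaking bonds, the blind forecast that O1-H1 would change before H6-C6 along the path has the numbers leaning its way: the bond orders near the transition state put O1-H1 ahead, though not by enough on every measure for a firm call. The forecast that the path would run in one stage holds: along the path the bonds change in one stage.

For the height of the saddle, the calculation gives a 37.3 kcal/mol barrier above the complex of the two partners, in electronic energy at ωB97M-V/def2-TZVP//B3LYP-D3(BJ)/def2-SVP in the gas phase. On the path's own energies it comes to a 31.4 kcal/mol barrier above the complex of the two partners, in electronic energy at B3LYP-D3(BJ)/def2-SVP in the gas phase. The blind forecast of 34.0 kcal/mol for the barrier in electronic energy above the complex of the two partners at B3LYP-D3(BJ)/def2-SVP in the gas phase proved 2.6 kcal/mol too high.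

Back to H6 and H1: 96% of the way along the stretch of the path in which the bonds change, the electronic energy at B3LYP-D3(BJ)/def2-SVP in the gas phase lies 18.6 kcal/mol above the complex of the two partners; H6-C9 measures 1.11 Å (bond order 0.86), H1-O2 measures 0.98 Å (0.78), H6-C6 measures 1.81 Å (0.07), O1-H1 measures 1.71 Å (0.09).

The point at 96% of that stretch is not the path's end: its energy stands 12.6 kcal/mol above the minimum at the product end of the path. The calculation gives a 6.0 kcal/mol reaction energy between the minima at the two ends of the path, in electronic energy at B3LYP-D3(BJ)/def2-SVP in the gas phase. At this level and between these minima, the step lies further uphill than the forecaster's guess of close to thermoneutral.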